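Which groups sit on the reacting atoms? In `[H]/N=[CH:9]\[N+:1](=[CH2:5])[CH-:3]C` the positively charged N1 carries three carbons. C5 is a methylene end, joined to N1 by a double bond. C3 is the negatively charged carbon and bears a methyl group and one hydrogen. C9 is the carbon of an imine group, with one hydrogen on it and one hydrogen on the imine nitrogen. The product of the step is `[H]/N=[CH:9]\[CH:3](C)[N:1]=[CH2:5]`. In this step a carbon-carbon bond forms and a carbon-nitrogen bond breaks; the steps of its class, steps that start from one molecule, taken from a public data set and computed anew, all share this pattern of bonds between the same elements. In the steps of one class the same bonds change and the same ones share an atom; the members have at most 10 non-hydrogen atoms.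

Which bonds change between these atoms? C3-C9 forms as a new bond, and C9-N1 breaks. The imine group that stands on N1 in the reactant stands on C3 in the product.

What does each reacting atom bear in the product? C3 now bears four groups: the methyl group, one hydrogen, the imine group through C9, and N1. N1 carries two carbons, C3 and C5, and has lost its positive charge, as C3 has lost its negative one. The product is drawn with no formal charges.

What shape do the reacting atoms take at the saddle point? There C3, C9 and N1 form a three-membered ring, and C5 lies outside it.

The two barriers told here count from the minimum at the reactant end of the path; in this class one molecule passes through the saddle point; all at B3LYP-D3(BJ)/def2-SVP in the gas phase, the geometries and harmonic frequencies too. Vibrations keep half a quantum each even at absolute zero: the zero-point energy; its change on the way to the saddle point goes into the barrier. This step's barrier: 27.3 kcal/mol in electronic energy, 26.1 kcal/mol with zero-point energy; the correction is -1.2 kcal/mol. In the 135 steps counted for this class the median correction is -1.7 kcal/mol, four in five from -2.8 kcal/mol to -1.0 kcal/mol; this step's correction lies inside that range. To estimate a further step of this class, take 1.7 kcal/mol off its electronic barrier and expect to be within 1.1 kcal/mol, as for at least four in five counted steps. Applied here the rule yields 25.6 kcal/mol, the calculation 26.1 kcal/mol; that leaves 0.5 kcal/mol, which is inside the margin.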